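We put the reaction on the board: `C[C@H]1CC(=O)c2c(O)cccc2[C@@H]1[OH:9].Cn1cc[n+:1]([C:5](C)=O)c1.CC(=O)[O-:8]>>C[C@H]1CC(=O)c2c(O)cccc2[C@@H]1[O:9][C:5](C)=O.CC(=O)[OH:8].Cn1cc[n:1]c1`. We begin with the neighbours of the named atoms. In the substrate, O9 and H9 make up a hydroxyl group on a ring carbon, and that carbon is bonded to the aromatic ring and to the carbon bearing the methyl group. The same molecule also has a ketone and a second hydroxyl group, which stands on the aromatic ring. In the acetyl methylimidazolium, C5 is a carbonyl carbon that carries a methyl group and is bonded to N1, and N1 carries the formal positive charge as drawn. The other ring nitrogen carries a methyl group. In the acetate, O8 carries the formal negative charge.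

The change drawn is an acyl transfer from an acyl imidazolium ion to an alcohol, with a carboxylate taking the proton.

Reading across the arrow, O9-C5 forms, H9-O8 forms, C5-N1 breaks and O9-H9 breaks. What lengths do we compare against? For the bonds that break, we have C5-N1 of length 1.45 Å in the path's first minimum and O9-H9 measuring 0.99 Å at the path's reactant end. For the bonds that form, we have O9-C5 at 1.37 Å in the path's last minimum and H9-O8 measuring 0.98 Å at the product end.

What does the transition state look like around C5, between O9 and N1? The optimised structure has O9-C5 measuring 1.96 Å at the transition state and C5-N1 measuring 1.51 Å at the transition state. And around H9, between O9 and O8? There we find H9-O8 measuring 1.19 Å in the transition structure and O9-H9 measuring 1.23 Å in the transition structure.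

Lengths alone leave us wanting a second measure. The bond orders are Wiberg values, computed with GFN2-xTB. What are the bond orders around C5? The saddle point has a bond order of 0.33 for O9-C5 at the transition state and a bond order of 0.83 for C5-N1. And around H9? Here we write down a bond order of 0.45 for H9-O8 and a bond order of 0.38 for O9-H9.

Now we turn to energy, with one line on the board: numbers mean gas-phase electronic energy, measured from the minimum at the start of the path; in that minimum the molecules form a single complex. A neural network potential named OrbMol v2 yielded both geometries and energies. The potential imitates ωB97M-V/def2-TZVPD. A small network taught on like steps at the potential's target DFT level adjusted the electronic energies and left the geometries unchanged. How high does the barrier lie? The computation shows an activation barrier of 12.7 kcal/mol. And where does the step finish on the energy scale? For that we note a reaction energy of -14.3 kcal/mol between the path's two minima, where the products lie together as one complex. A single conformer and arrangement of the partners was followed, and a lower one is not ruled out. The electronic energies include no zero-point energy, and a hydrogen moves in this step. The path ends with the imidazole off the carbon, and a shallow adduct in between cannot be ruled out at the reference level.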